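`C/[N:5]=[N+:9](\C)[N-:4]c1ccc(F)cc1.[CH:1]#[CH:8]`

Let us start with what the board shows. Both dipoles are a chain of three nitrogens, N5, N9 and N4, with a methyl group on N5 and another on N9. In `C/[N:5]=[N+:9](\C)[N-:4]c1ccc(F)cc1` N4 carries a 4-fluorophenyl group, and in `C/[N:5]=[N+:9](\C)[N-:4]C(=O)C(F)(F)F` it carries a trifluoroacetyl group. That is the one change, and it sits on an atom that gains a bond. Acetylene, with its carbons C1 and C8, is the partner in both reactions. Two bonds form, N5-C1 and N4-C8. We draw the resulting ring of five atoms: `C[N:5]1[CH:1]=[CH:8][N:4](c2ccc(F)cc2)[N:9]1C` for the 4-fluorophenyl member and `CN1C=CN(C(=O)C(F)(F)F)N1C` for the trifluoroacetyl member.

What would one expect from these structures alone? The forecaster reasoned that the barrier should hang on how freely the negative charge on N4 can be pushed into the forming N4-C8 bond. The forecaster reasoned that a trifluoroacetyl group would delocalize the lone pair on N4 into its carbonyl. That stabilization should be lost as N4 bonds to C8, and the lowered frontier orbital should interact less well with acetylene. The forecaster reasoned that a 4-fluorophenyl group would accept charge far more weakly. The forecaster concluded that the 4-fluorophenyl member would have the lower barrier. It expected a gap between the two barriers because the group would act directly on the charged atom that forms a bond.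

Energies are given in electronic energy at ωB97M-V/def2-TZVP//B3LYP-D3(BJ)/def2-SVP in the gas phase, unless something else is named, and a barrier is counted from the separated molecules. The blind forecast that the 4-fluorophenyl member would have the lower barrier does not hold: the barrier in electronic energy above the separated molecules at ωB97M-V/def2-TZVP//B3LYP-D3(BJ)/def2-SVP in the gas phase for the trifluoroacetyl member, 12.3 kcal/mol, is lower than that for the 4-fluorophenyl member, 16.6 kcal/mol. As for the size of the gap, the blind forecast of 5.0 kcal/mol for the gap by which the 4-fluorophenyl member would lie below the other, both barriers taken in electronic energy above the separated molecules at ωB97M-V/def2-TZVP//B3LYP-D3(BJ)/def2-SVP in the gas phase, came out 9.3 kcal/mol too large. Read across the pair, the barrier in electronic energy above the separated molecules at ωB97M-V/def2-TZVP//B3LYP-D3(BJ)/def2-SVP in the gas phase of the 4-fluorophenyl member lies 4.3 kcal/mol above that of the trifluoroacetyl member. A second pair of barriers comes from the method behind the geometries: the barrier in electronic energy above the separated molecules at B3LYP-D3(BJ)/def2-SVP in the gas phase for the trifluoroacetyl member, 6.5 kcal/mol, is lower than that for the 4-fluorophenyl member, 13.2 kcal/mol.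

Now we look at each transition state. Bond orders are Wiberg bond orders in the IAO basis and charges are IAO charges, at B3LYP-D3(BJ)/def2-SVP. The transition state is early in both members. At the transition state of the trifluoroacetyl member, N5-C1 and N4-C8 are about equally far along. The two members are about the same in the mean share of their change in bond order that the two forming bonds have made, the charge on N4, the charge on C1 and the synchronicity, all at the transition state.

What differs? We go to the bond that touches the changed group, N4-C8, and to its carbon. The charge on C8 at the transition state of the 4-fluorophenyl member, -0.21 e, is more negative than that at the transition state of the trifluoroacetyl member, -0.17 e. Across the ring, N5 is the atom that bonds to C1, and the charge on N5 at the transition state of the 4-fluorophenyl member, -0.22 e, is more negative than that at the transition state of the trifluoroacetyl member, -0.19 e.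

Where does each step end? The reaction energy in electronic energy between the separate, relaxed molecules of the two sides at ωB97M-V/def2-TZVP//B3LYP-D3(BJ)/def2-SVP in the gas phase for the trifluoroacetyl member, -61.0 kcal/mol, is lower than that for the 4-fluorophenyl member, -56.9 kcal/mol.

Does the charge on C8 at the transition state go along with the barrier in this pair?

In this pair the lower barrier in electronic energy above the separated molecules at ωB97M-V/def2-TZVP//B3LYP-D3(BJ)/def2-SVP in the gas phase goes with the less negative charge on C8 at the transition state.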